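Which bonds change in the step below, and what barrier does the calculation find for it? In `C/[N+:3]([CH2-:9])=[CH:5]\c1ccccc1.C1[CH:8]=[CH:4]1>>C[N:3]1[CH2:9][C@@H:4]2C[C@@H:8]2[C@H:5]1c1ccccc1`, the reacting atoms carry the following groups. N3 bears a methyl group and a formal positive charge. C5, double-bonded to N3, bears a phenyl ring and one hydrogen. C9, the methylene end on N3, bears two hydrogens and a formal negative charge. In the partner, cyclopropene, C4 and C8 are the two doubly bonded ring carbons; each bears one hydrogen, and a ring methylene group links them. As drawn, from left to right, this step is a 1,3-dipolar cycloaddition of an azomethine ylide to an alkene.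

The atoms C5, N3 and C9 make up the ylide unit, and its two carbon ends are the atoms that bond to the alkene. Two bonds form: C5-C8 and C9-C4. C5-N3 drops to a single bond, and C8-C4 drops to a single bond. At the saddle point the reacting atoms C5, C8, C4, C9 and N3 form a ring of five atoms, and the shape is exo. The product holds a new five-membered ring of N3, C9, C4, C8 and C5, which shares C4-C8 with the three-membered ring of the former cyclopropene. The formal charges are gone: N3 is a neutral amine nitrogen bearing its methyl group. C4, C8 and C5 are stereocentres as drawn, with the phenyl ring on C5.

Both barriers are electronic energies in the gas phase, counted from the complex of the two partners, on geometries from B3LYP-D3(BJ)/def2-SVP. From the separated molecules this step's barrier at B3LYP-D3(BJ)/def2-SVP reads -6.8 kcal/mol: the minus sign means that the saddle point lies below them; they first bind to a complex 6.9 kcal/mol below them, and from that complex the barriers here are counted. Keep basis-set superposition in mind: with a double-zeta basis, partners that sit close use each other's basis functions, so the complex and the saddle point both come out a few kcal/mol too low relative to the separated molecules. The barrier of this step: 0.1 kcal/mol at B3LYP-D3(BJ)/def2-SVP; 0.4 kcal/mol at ωB97M-V/def2-TZVP; the move, +0.3 kcal/mol. The class's own record, 308 steps computed alike: a median move of +1.5 kcal/mol, eight of ten from +0.4 kcal/mol to +2.5 kcal/mol: this step lies under the lower end of that span. The barrier at B3LYP-D3(BJ)/def2-SVP with the class's median added came within 1.1 kcal/mol of the barrier at ωB97M-V/def2-TZVP in eight of ten or more of these steps: allow for as much on a next step of the class. On this step itself 0.1 kcal/mol with the median added gives 1.6 kcal/mol, 1.2 kcal/mol from the 0.4 kcal/mol at ωB97M-V/def2-TZVP: outside that allowance; taken as it is, the barrier at B3LYP-D3(BJ)/def2-SVP misses that at ωB97M-V/def2-TZVP by 0.3 kcal/mol; this step is one of the 308 steps counted.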